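`c1cncc(-[c:7]2[cH:9]cc[c:1]([O:8][CH2:2][CH:10]=[CH2:4])[cH:3]2)c1`

The bond to be made is C3-C4 and the bond to be broken is O8-C2, in this reaction: `c1cncc(-[c:7]2[cH:9]cc[c:1]([O:8][CH2:2][CH:10]=[CH2:4])[cH:3]2)c1>>C1=C[CH:9]=[C:7](c2cccnc2)[C@@H:3]([CH2:4][CH:10]=[CH2:2])[C:1]1=[O:8]`.

Where do these atoms stand in the reactant? A six-membered carbon ring carries a second six-membered ring, one that holds a nitrogen atom, on C7 and an ether oxygen, O8, on C1. C3 is the ring carbon between C1 and C7, and it bears a hydrogen. C1 has a second ring neighbour bearing hydrogen, and this step uses C3. From O8 runs an allyl group, with C2 as its methylene end on oxygen, C10 as its middle carbon and C4 as its terminal alkene carbon.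

What does the new bond do to the allyl group? C3-C4 joins the terminal alkene carbon to the ring. In the product the allyl chain is attached to C3 through C4, and C2 is now its terminal alkene carbon. C2-C10 rises to a double bond and C10-C4 drops to a single bond.

What becomes of the oxygen? O8-C2 is lost, C1-O8 rises to a double bond, and C1 becomes a ketone carbon.

What becomes of the carbon ring? C3-C1 and C7-C3 drop to single bonds, and C9-C7 rises to a double bond. C3 becomes a saturated carbon that keeps its hydrogen and carries the allyl group, and it is a stereocentre in the product as drawn. The carbon ring stays six-membered and is now a cyclohexadienone: the ketone at C1, one double bond between C7 and C9 with the nitrogen-bearing ring on C7, and another between the two unlabelled ring carbons.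

What shape do the reacting atoms take at the transition state? There C3, C1, O8, C2, C10 and C4 form a ring of six atoms, and that ring is a boat. C7 and C9 stand outside it, and C7-C3 and C9-C7 change outside the ring.

How high is the barrier of this step?

No structure was relaxed in a solvent: each number there rests on single points at the gas-phase geometries and is set against the gas phase; energies are electronic, at B3LYP-D3(BJ)/def2-SVP, the barrier counted from the minimum at the reactant end of the path; 0.5 kcal/mol or less counts as about the same. The calculation gives the step a barrier of 37.0 kcal/mol in the gas phase.

Acetonitrile lowers the barrier by 2.2 kcal/mol in the conductor-like model and lowers it by 1.6 kcal/mol in SMD. Toluene lowers the barrier by 1.2 kcal/mol in the conductor-like model and lowers it by 0.7 kcal/mol in SMD. Of the two solvents in the conductor-like model, acetonitrile gives the lower barrier, by 1.0 kcal/mol.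

Charges are IAO charges. In the reactant as drawn, the labelled atoms are C1, C3, C7 and C9 of the carbon ring, the ether oxygen O8, and C2, C10 and C4 of the allyl group, and the bonds that change at them are C3-C4, O8-C2, C1-O8, C2-C10, C3-C1, C10-C4, C7-C3 and C9-C7. The labelled atoms bear 0.19 e more charge, whatever its sign, at the transition state than at the reactant end of the path. Take the 2,962 steps computed alike whose labelled atoms bear over 0.10 e more charge, signs aside, at the transition state: in every 100 of them acetonitrile in the conductor-like model lowers the barrier in 71, leaves it about the same in 20 and raises it in 9; this step is among the 71 with the lower barrier; in SMD acetonitrile lowers this step's barrier.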